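Let us put the step on the board: `C1COC([C:6]#[N+:8][S-:5])O1.N#CC[N:2]=[CH2:1]>>N#CC[N:2]1[S:5][N:8]=[C:6](C2OCCO2)[CH2:1]1`. Read the left side with us. In `[S-:5][N+:8]#[C:6]C1OCCO1` we see a five-membered ring with two oxygens in it. The ring carbon between those two oxygens is bonded to C6, and C6 is drawn with a triple bond to N8. N8 carries a formal plus charge and the sulfur S5 on it carries a formal minus charge, so the chain C6, N8, S5 is a three-atom unit with separated charges. In the other partner, `[CH2:1]=[N:2]CC#N`, C1 is a methylene end, double-bonded to N2. N2 carries a methylene group that leads on to a cyano group, and that cyano group is drawn alike on both sides.

As drawn, from left to right, this step is a 1,3-dipolar cycloaddition of a nitrile sulfide to an imine. This way round is one of two ways in which these two partners could add; calculation alone does not settle which way such partners take in an experiment.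

As drawn, C6 joins C1 and S5 joins N2: two bonds form. C1-N2 drops to a single bond. C6-N8 is a triple bond on the left and a double bond on the right. The atoms C1, N2, S5, N8 and C6 make up the new ring, and the ring with the two oxygens stays on C6. The formal charges of the left side are gone on the right.

We fix our terms before any number comes in. For all that is to come, unless something else is named, an energy here is an electronic energy at B3LYP-D3(BJ)/def2-SVP in the gas phase and a barrier is counted from the complex of the two partners. Along with that, by bond order is meant the Wiberg bond order in the IAO basis, by charge the IAO charge. Along the path the bonds change in one stage.

We walk the path from the reactant end, with our eyes on two pairs of atoms: C6 and C1, S5 and N2. 2% into the stretch of the path in which the bonds change, the electronic energy at B3LYP-D3(BJ)/def2-SVP in the gas phase stands at 6.2 kcal/mol above the complex of the two partners; C6-C1 is 2.60 Å long (bond order 0.06), S5-N2 is 2.99 Å long (0.05).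

Where does the transition state lie? 41% of the stretch of the path in which the bonds change lies before the transition state.

How high is the barrier on the way to the new bonds C6-C1 and S5-N2? The calculation finds a barrier that comes to 14.2 kcal/mol above the complex of the two partners, in electronic energy at B3LYP-D3(BJ)/def2-SVP in the gas phase. Beside it stands a barrier that comes to 18.0 kcal/mol above the complex of the two partners, in electronic energy at ωB97M-V/def2-TZVP//B3LYP-D3(BJ)/def2-SVP in the gas phase.

How far have the two forming bonds come at that saddle point? At the transition state the two forming bonds stand, on average, at 35% of their change in bond order; under 40% counts as early and over 60% as late, so it is early; the per cent of the stretch measures something else, the place on the way.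

We look again at C6-C1 and S5-N2. 98% into the stretch of the path in which the bonds change, the electronic energy at B3LYP-D3(BJ)/def2-SVP in the gas phase stands at 16.8 kcal/mol below the complex of the two partners; C6-C1 is 1.53 Å long (bond order 0.97), S5-N2 is 1.98 Å long (0.83). At 98% of that stretch the path is not yet at its end: the energy there lies 6.9 kcal/mol above the minimum at the product end of the path. The step as a whole carries a reaction energy that comes to -23.7 kcal/mol between the minima at the two ends of the path, in electronic energy at B3LYP-D3(BJ)/def2-SVP in the gas phase. B3LYP-D3(BJ)/def2-SVP puts this step's reaction energy too high: on the same geometries ωB97M-V/def2-TZVP gives -34.2 kcal/mol.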